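`COc1cccc([C:3](=[O:4])[CH:6]=[C:7]=[O:2])c1.C[C:8]#[CH:10]>>COc1cccc(-[c:3]2[o:4][cH:10][c:8](C)[c:7](=[O:2])[cH:6]2)c1`

`C1CCC([C:3]([CH:6]=[C:7]=[O:2])=[O:4])C1.C[C:8]#[CH:10]>>C[c:8]1[c:7](=[O:2])[cH:6][c:3](C2CCCC2)[o:4][cH:10]1`

One class holds both reactions shown: taken from left to right as drawn, either one is a [4+2] cycloaddition of an alpha-oxoketene with an alkyne to a 4H-pyran-4-one.

Both reactions have the same partner and the same reacting atoms. Each left-hand side holds the alkyne, with a methyl group on C8 and a hydrogen on C10, beside an alpha-oxoketene in which C3 carries the carbonyl oxygen O4 and is joined through C6, which bears one hydrogen, to the ketene carbon C7 with its oxygen O2. Each right-hand side is one molecule with a new ring. That ring is six-membered and holds one oxygen atom. Going round it, the atoms are O4, C3, C6, C7, C8 and C10, and O2 stands on C7 as a carbonyl oxygen.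

The right-hand side has two bonds that the left-hand side has not: O4-C10 and C7-C8. No bond is gone outright. Among the bonds present on both sides, O4-C3 drops to a single bond, C6-C7 drops to a single bond, C3-C6 rises to a double bond, and the triple bond C10-C8 becomes a double bond.

The one group changed stands on C3: a substituted benzene ring in the 3-methoxyphenyl member, a saturated ring in the cyclopentyl member. On the left-hand side it sits on the carbonyl carbon C3, on the right-hand side on the ring atom C3, between O4 and C6. On both sides it is bonded directly to an atom whose bonds change. The methoxy group of the 3-methoxyphenyl member lies further off, meta to the ring carbon bonded to C3.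

Right-hand side less left-hand side, taken between the separate, relaxed molecules of the two sides: that is either member's reaction energy; the four reaction energies are electronic energies, computed for the gas phase; the structures of reactants and products were optimised once, at B3LYP-D3(BJ)/def2-SVP, and both levels use them; reaction energies are ranked with their signs, the more negative being the lower, and not ranked at 1.0 kcal/mol or less apart.

At B3LYP/def2-SVP the reaction energy of the 3-methoxyphenyl member is -55.9 kcal/mol and that of the cyclopentyl member -57.2 kcal/mol; the difference comes to 1.3 kcal/mol, and the lower value belongs to the cyclopentyl member.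

The 3-methoxyphenyl member has a reaction energy of -62.0 kcal/mol at B3LYP-D3(BJ)/def2-SVP, the cyclopentyl member one of -62.3 kcal/mol: a difference of 0.3 kcal/mol, too close to call.

On paper, the cyclopentyl member's reaction forwards and the 3-methoxyphenyl member's backwards add up to an exchange, whose energy is the cyclopentyl member's reaction energy less the 3-methoxyphenyl member's.

Putting B3LYP-D3(BJ)/def2-SVP in place of B3LYP/def2-SVP shifts the 3-methoxyphenyl member's reaction energy by -6.1 kcal/mol and the cyclopentyl member's by -5.1 kcal/mol: the difference goes from -1.3 kcal/mol to -0.3 kcal/mol, a change of 1.0 kcal/mol.

For this class the count runs over 333 pairs, which draw on 229 reactions: 0.3 kcal/mol is the median size of a difference's change, 6.0 kcal/mol that of a reaction energy's shift; in eight pairs out of ten the change is 0.9 kcal/mol or less; for the 228 pairs that can be ranked at B3LYP/def2-SVP, the ranking at B3LYP-D3(BJ)/def2-SVP is the same in 212, reversed in none and too close to call in 16; that count includes this pair.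

For one more pair from the class, take the difference as it stands at B3LYP/def2-SVP and use that value at B3LYP-D3(BJ)/def2-SVP: eight pairs out of ten stay within 0.9 kcal/mol; of the 228 ranked pairs the ranking survives in 212; one reaction energy alone shifts by 6.0 kcal/mol in the median, at least double the 0.3 kcal/mol of a difference; the accuracy of either level is not what these counts test.

In this pair the difference changes by 1.0 kcal/mol, outside the rule's 0.9 kcal/mol; the cyclopentyl member lies lower at B3LYP/def2-SVP, while at B3LYP-D3(BJ)/def2-SVP no lower member can be named.

How often such an estimate holds was counted on some computed cases of the class; for further cases it may hold less often.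

With the geometries unchanged, a better level, ωB97M-V/def2-TZVP, gives reaction energies of -55.0 kcal/mol for the 3-methoxyphenyl member and -56.3 kcal/mol for the cyclopentyl member. By those values the cyclopentyl member has the lower reaction energy.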